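Look at what sits on the reacting atoms in this reaction: `CC(=O)[N-:7]/[N+:1](C)=[N:9]/C.c1csc([C:2]#[CH:4])c1>>CC(=O)[N:7]1[N:1](C)[N:9](C)[C:2](c2cccs2)=[CH:4]1`. The step drawn here, read from left to right, is a 1,3-dipolar cycloaddition of an azimine to an alkyne. Start with the azimine `CC(=O)[N-:7]/[N+:1](C)=[N:9]/C`, a chain of three nitrogen atoms. What sits at its ends? N7 carries an acetyl group and the formal negative charge; N9 carries a methyl group and is drawn with a double bond to the central atom N1. And the centre of the chain? N1 bears a methyl group as well, and the formal positive charge. Each nitrogen of the chain therefore has one carbon substituent: a carbonyl carbon on N7, a methyl carbon on N1 and on N9. Now the alkyne `c1csc([C:2]#[CH:4])c1`. Its triple bond runs between C2 and C4. C2 is bonded to a thiophene ring, a five-membered ring with one sulfur atom. That ring is attached through a carbon next to its sulfur atom. C4 is the terminal carbon and carries one hydrogen. Which atoms meet? Two new bonds form. N9-C2 is a new bond from the methyl-bearing end of the chain to the carbon with the thiophene ring, and N7-C4 is a new bond from the acetyl-bearing end to the terminal carbon. N9-N1 drops to a single bond. C2-C4, a triple bond in the alkyne, is a double bond in the product `CC(=O)[N:7]1[N:1](C)[N:9](C)[C:2](c2cccs2)=[CH:4]1`. What is new there? A five-membered ring of three nitrogen atoms and two carbon atoms, in which N7 bears the acetyl group, N1 and N9 a methyl group each, C2 the thiophene ring and C4 its hydrogen; no atom of it carries a formal charge as drawn. Counted from the separated molecules: electronic energies, gas phase, geometries from B3LYP-D3(BJ)/def2-SVP throughout. This step's barrier reads 15.0 kcal/mol at B3LYP/def2-SVP and 5.1 kcal/mol at B3LYP-D3(BJ)/def2-SVP, a move by -9.9 kcal/mol. The 279 steps of its class computed alike show -8.8 kcal/mol in the median for that change, eight of ten between -10.2 kcal/mol and -7.5 kcal/mol: this step lies inside that span. In eight of ten or more of these steps the class's median, added to the barrier at B3LYP/def2-SVP, gave the barrier at B3LYP-D3(BJ)/def2-SVP to within 1.4 kcal/mol: on a next step of the class computed alike allow for that much. For this step too the sum came within the allowance: 6.2 kcal/mol, 1.1 kcal/mol from its barrier at B3LYP-D3(BJ)/def2-SVP; without the median added the miss is 9.9 kcal/mol; this step is one of the 279 steps counted.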